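`O=[C:6]=[C:1](Cl)Cl.Fc1cccc(C[C:8]#[CH:7])c1`

Student: How do I follow what happens when this ketene meets this alkyne?

Tutor: Start with the bonds that have to be made. C6-C7 forms, joining the central carbon of the ketene to the terminal carbon of the alkyne. C1-C8 forms, joining the ketene carbon that bears the two chlorine atoms to the inner alkyne carbon, the one that carries the methylene group and, through it, the fluorinated benzene ring. C1-C6 drops to a single bond. C7-C8, drawn triple in the alkyne, is drawn double on the other side. Write it all out, with the labels on the reacting atoms: `O=[C:6]=[C:1](Cl)Cl.Fc1cccc(C[C:8]#[CH:7])c1>>O=[C:6]1[C:1](Cl)(Cl)[C:8](Cc2cccc(F)c2)=[CH:7]1`.

As drawn, from left to right, this step is a [2+2] cycloaddition of a ketene with an alkyne to a cyclobutenone.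

Read the drawing a little further. C6 keeps its oxygen and C7 keeps its hydrogen. C1 keeps both chlorine atoms, and C8 keeps the methylene group. The product holds a four-membered ring, and the benzene ring with its fluorine stands outside it. Within that ring, C6 is joined to C1 and C7, and C8 is joined to C1 and C7.

Two conventions hold for the numbers from here on. Unless something else is named, an energy here is an electronic energy at B3LYP-D3(BJ)/def2-SVP in the gas phase and a barrier is counted from the complex of the two partners. The bond orders are of Wiberg's kind, in the IAO basis and the charges are IAO charges.

With those in hand, we can walk along the path from the ketene and the alkyne. Where does the transition state lie? 21% of the stretch of the path in which the bonds change lies before the transition state. Look at C1-C8 and C6-C7 at that place: 21% of the way along the stretch of the path in which the bonds change, the electronic energy at B3LYP-D3(BJ)/def2-SVP in the gas phase lies 16.6 kcal/mol above the complex of the two partners; C1-C8 measures 2.82 Å (bond order 0.09), C6-C7 measures 1.79 Å (0.50).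

How high is this transition state? The calculation finds a barrier that comes to 16.6 kcal/mol above the complex of the two partners, in electronic energy at B3LYP-D3(BJ)/def2-SVP in the gas phase. Beside it stands a barrier that comes to 20.7 kcal/mol above the complex of the two partners, in electronic energy at ωB97M-V/def2-TZVP//B3LYP-D3(BJ)/def2-SVP in the gas phase.

How far have the bond changes come at that point? Judged by how far the bond changes have come at the transition state, 29% on average (under 40% early, over 60% late), the transition state is early; the per cent of the stretch says where it lies on the way, which is another measure.

Do C6-C7 and C1-C8 change together or one after the other? Along the path C6-C7 changes before C1-C8. Where does each of the two reach its midpoint? C6-C7 is half changed at 21% of the stretch of the path in which the bonds change, and C1-C8 is half changed at 71% of that stretch. The path runs in two stages through a single transition state, with no minimum between them.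

Now turn to C1-C8 and C6-C7 once more: 99% of the way along the stretch of the path in which the bonds change, the electronic energy at B3LYP-D3(BJ)/def2-SVP in the gas phase lies 13.6 kcal/mol below the complex of the two partners; C1-C8 measures 1.67 Å (bond order 0.90), C6-C7 measures 1.48 Å (1.01).

The path goes on beyond the point at 99% of that stretch: the energy there is still 38.2 kcal/mol above the minimum at the product end of the path. The calculation gives a reaction energy of -51.8 kcal/mol between the minima at the two ends of the path, in electronic energy at B3LYP-D3(BJ)/def2-SVP in the gas phase.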